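How high is the barrier of the step `CC(=O)/[CH:6]=[N+:4](/C)[O-:7].COC[CH:9]=[CH2:3]>>COC[C@H:9]1[O:7][N:4](C)[C@H:6](C(C)=O)[CH2:3]1`, and how does the number change with the kind of energy and the starting point of the count?

On the left, C6 carries an acetyl group and a hydrogen and is double-bonded to N4. N4 carries a methyl group and a positive formal charge, and its neighbour O7 carries a negative one. In the partner, C9 bears the methoxymethyl group and C3 is the methylene end of the double bond.

As drawn, from left to right, this step is a 1,3-dipolar cycloaddition of a nitrone to an alkene.

Two bonds form, C6-C3 and O7-C9. C6-N4 and C3-C9 each drop to a single bond. The product ring holds five atoms: O7, N4, C6, C3 and C9. The transition state is endo, with the acetyl carbonyl group s-trans to the reacting C6-N4 double bond.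

From the structures, the forecaster reasoned that the acetyl group would pull electron density out of the nitrone. The forecaster expected this to make the nitrone react more readily with the alkene than an unactivated nitrone would. The forecaster expected the exchange of two pi bonds for two sigma bonds to release energy. Lost conjugation between the nitrone and the acetyl group should hold that release back.

What follows is electronic energy at ωB97M-V/def2-TZVP on geometries from B3LYP-D3(BJ)/def2-SVP in the gas phase, with each barrier counted from the separated molecules, wherever nothing else is named.

The calculation gives a 12.8 kcal/mol barrier in electronic energy above the separated molecules at ωB97M-V/def2-TZVP//B3LYP-D3(BJ)/def2-SVP in the gas phase.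

The blind forecast of 13.5 kcal/mol for the barrier in electronic energy above the separated molecules at ωB97M-V/def2-TZVP//B3LYP-D3(BJ)/def2-SVP in the gas phase came out 0.7 kcal/mol too high, which counts as a hit.

Zero-point energy is the vibrational energy that a molecule keeps even at absolute zero. With that term, the step has a 14.3 kcal/mol barrier in electronic energy with zero-point energy above the separated molecules at ωB97M-V/def2-TZVP//B3LYP-D3(BJ)/def2-SVP in the gas phase. Enthalpy brings a 13.7 kcal/mol barrier in enthalpy above the separated molecules at ωB97M-V/def2-TZVP//B3LYP-D3(BJ)/def2-SVP in the gas phase. Free energy comes next, with a 27.4 kcal/mol barrier in free energy (harmonic, 1 atm) above the separated molecules at ωB97M-V/def2-TZVP//B3LYP-D3(BJ)/def2-SVP in the gas phase. The treatment of the low modes then leads to a 27.9 kcal/mol barrier in free energy (low modes after Grimme, 1 atm) above the separated molecules at ωB97M-V/def2-TZVP//B3LYP-D3(BJ)/def2-SVP in the gas phase. The standard state is the last thing to vary, and its change brings a 26.0 kcal/mol barrier in free energy (low modes after Grimme, 1 M) above the separated molecules at ωB97M-V/def2-TZVP//B3LYP-D3(BJ)/def2-SVP in the gas phase. The harmonic treatment at that standard state shows a 25.5 kcal/mol barrier in free energy (harmonic, 1 M) above the separated molecules at ωB97M-V/def2-TZVP//B3LYP-D3(BJ)/def2-SVP in the gas phase.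

The count can also start elsewhere, since the two partners form a complex at the reactant end of the path. Counted from there, the step has a 17.0 kcal/mol barrier in electronic energy above the complex of the two partners at ωB97M-V/def2-TZVP//B3LYP-D3(BJ)/def2-SVP in the gas phase. The same start yields a 19.5 kcal/mol barrier in free energy (low modes after Grimme, 1 M) above the complex of the two partners at ωB97M-V/def2-TZVP//B3LYP-D3(BJ)/def2-SVP in the gas phase.

Now to where the step leads. The path ends with a reaction energy of -29.2 kcal/mol in electronic energy between the minima at the two ends of the path at ωB97M-V/def2-TZVP//B3LYP-D3(BJ)/def2-SVP in the gas phase. Beside it stands a reaction energy of -22.2 kcal/mol in electronic energy between the minima at the two ends of the path at B3LYP-D3(BJ)/def2-SVP in the gas phase. The two sides also show a reaction energy of -36.3 kcal/mol in electronic energy between the separate, relaxed molecules of the two sides at ωB97M-V/def2-TZVP//B3LYP-D3(BJ)/def2-SVP in the gas phase.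

The blind forecast of -27.0 kcal/mol for the reaction energy in electronic energy between the separate, relaxed molecules of the two sides at ωB97M-V/def2-TZVP//B3LYP-D3(BJ)/def2-SVP in the gas phase came out 9.3 kcal/mol too high.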